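`CC(=O)N[c:7]1o[cH:3][cH:4][cH:6]1.CC(=O)OC[CH:5]=[O:1]`

The furan carbon C7 carries the acetamido group and stands next to the ring oxygen, while C3, on the other side of that oxygen, carries a hydrogen. In the second molecule, C5 is the aldehyde carbon, double-bonded to O1 and carrying the acetoxymethyl group. The step as drawn is `CC(=O)N[c:7]1o[cH:3][cH:4][cH:6]1.CC(=O)OC[CH:5]=[O:1]>>CC(=O)N[C@@:7]12O[C@@H:3]([CH:4]=[CH:6]1)[O:1][C@@H:5]2COC(C)=O`. As drawn, from left to right, this step is a hetero-Diels-Alder reaction of a diene with a heterodienophile. Two bonds form, C7-C5 and C3-O1. C5-O1 drops to a single bond, C7-C6 and C4-C3 drop to single bonds, and C6-C4 rises to a double bond.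

From the structures one would expect the acetamido group to push electron density into the furan ring. The forecaster mistakenly reasoned that C7 would then act as the nucleophilic end toward the electrophilic carbon C5, when in fact a donor on C7 makes the far carbon, C3, the nucleophilic end. The forecaster judged that this supposed polarity match would be decent but not strong. It expected the cost of pyramidalising the ring carbons to remain. For the reaction energy, the forecaster reasoned that giving up the stabilisation of the furan ring would largely offset the gain from trading a carbonyl pi bond for two sigma bonds. It judged that the balance would tip toward the product.

The energies that address these questions need a convention: the level is ωB97M-V/def2-TZVP//B3LYP-D3(BJ)/def2-SVP in the gas phase, the energies are given in electronic energy and a barrier is counted from the separated molecules, unless something else is named. The reacting atoms form a ring of six atoms in the exo transition state. The calculation gives this saddle point a barrier of 20.3 kcal/mol in electronic energy above the separated molecules at ωB97M-V/def2-TZVP//B3LYP-D3(BJ)/def2-SVP in the gas phase. The blind forecast of 21.0 kcal/mol for the barrier in electronic energy above the separated molecules at ωB97M-V/def2-TZVP//B3LYP-D3(BJ)/def2-SVP in the gas phase came out 0.7 kcal/mol too high, which counts as a hit.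

Zero-point energy comes next, with a barrier of 22.2 kcal/mol in electronic energy with zero-point energy above the separated molecules at ωB97M-V/def2-TZVP//B3LYP-D3(BJ)/def2-SVP in the gas phase. Enthalpy gives a barrier of 21.3 kcal/mol in enthalpy above the separated molecules at ωB97M-V/def2-TZVP//B3LYP-D3(BJ)/def2-SVP in the gas phase. Free energy brings a barrier of 36.2 kcal/mol in free energy (harmonic, 1 atm) above the separated molecules at ωB97M-V/def2-TZVP//B3LYP-D3(BJ)/def2-SVP in the gas phase. The low-mode treatment after Grimme gives a barrier of 36.9 kcal/mol in free energy (low modes after Grimme, 1 atm) above the separated molecules at ωB97M-V/def2-TZVP//B3LYP-D3(BJ)/def2-SVP in the gas phase. A standard state names the reference pressure or concentration at which each species enters a free energy, and the molar choice is the one used for dissolved species. On the molar standard state, the harmonic treatment gives a barrier of 34.3 kcal/mol in free energy (harmonic, 1 M) above the separated molecules at ωB97M-V/def2-TZVP//B3LYP-D3(BJ)/def2-SVP in the gas phase. The Grimme treatment on that state gives a barrier of 35.0 kcal/mol in free energy (low modes after Grimme, 1 M) above the separated molecules at ωB97M-V/def2-TZVP//B3LYP-D3(BJ)/def2-SVP in the gas phase.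

So far every count has begun at the separated molecules. The minimum at the reactant end of the path is the complex of the two partners. From that complex the calculation counts a barrier of 27.5 kcal/mol in electronic energy above the complex of the two partners at ωB97M-V/def2-TZVP//B3LYP-D3(BJ)/def2-SVP in the gas phase. In free energy the count from that complex comes to a barrier of 32.6 kcal/mol in free energy (harmonic, 1 atm) above the complex of the two partners at ωB97M-V/def2-TZVP//B3LYP-D3(BJ)/def2-SVP in the gas phase. The gap between the two zeros has a value of its own. Counted from the complex of the two partners the barrier in electronic energy at B3LYP-D3(BJ)/def2-SVP in the gas phase is 11.2 kcal/mol higher than counted from the separated molecules. One caution: in a basis of this size each partner borrows the other's basis functions once the two are close, which lowers the complex and the transition state by a few kcal/mol against the separated molecules (basis-set superposition).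

The path closes with a reaction energy that comes to 10.8 kcal/mol in electronic energy between the minima at the two ends of the path at B3LYP-D3(BJ)/def2-SVP in the gas phase. The step also carries a reaction energy that comes to 3.5 kcal/mol in electronic energy between the minima at the two ends of the path at ωB97M-V/def2-TZVP//B3LYP-D3(BJ)/def2-SVP in the gas phase. The two sides show a reaction energy that comes to -3.7 kcal/mol in electronic energy between the separate, relaxed molecules of the two sides at ωB97M-V/def2-TZVP//B3LYP-D3(BJ)/def2-SVP in the gas phase. The blind forecast of -5.0 kcal/mol for the reaction energy in electronic energy between the separate, relaxed molecules of the two sides at ωB97M-V/def2-TZVP//B3LYP-D3(BJ)/def2-SVP in the gas phase came out 1.3 kcal/mol too low, which counts as a hit.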